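Read from the labels of `C[C:1]#[N+:9][N-:3]/[C:6](C)=[N:4]/c1cccc(C#N)c1>>C[c:1]1[n:9][n:3][c:6](C)[n:4]1-c1cccc(C#N)c1`, the bond to be made is C1-N4, and no bond has to be broken, since every pair of atoms bonded on the left stays bonded on the right. As drawn, from left to right, this step is a ring closure of an N-imidoyl nitrile imine to a 4H-1,2,4-triazole.

The reactant is an open chain with no net charge. C1 carries a methyl group and is joined by a triple bond to N9, which bears a formal positive charge. N9 is bonded to N3, which bears a formal negative charge. N3 is bonded to C6, and C6 carries the second methyl group and a double bond to N4. N4 carries a phenyl ring, which has a cyano group in the meta position.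

The product is a five-membered ring of two carbons and three nitrogens, with no formal charges. The new bond C1-N4 joins the two ends of the chain, leaving C1 with its methyl group and N4 with its phenyl ring. Written with alternating single and double bonds, the ring has a double bond at C1-N9, where the reactant has a triple bond. In that same form, N3-C6 rises to a double bond and C6-N4 drops to a single bond.

All energies are electronic energies in the gas phase; both levels are run on one set of geometries, from B3LYP-D3(BJ)/def2-SVP; reaction energies are differences between the reactant and the product, each at its lowest located minimum. The reaction energy of this step is -51.2 kcal/mol at M06-2X/def2-TZVP, -55.4 kcal/mol at ωB97M-V/def2-TZVP: a shift of -4.2 kcal/mol. Over 33 counted steps of this class, the shift has a median of -3.8 kcal/mol, eight of ten from -4.3 kcal/mol to -3.4 kcal/mol; this step is among those counted and lies inside that span. For a further step of this class, take 3.8 kcal/mol off the value at M06-2X/def2-TZVP, and the result estimates its reaction energy at ωB97M-V/def2-TZVP, give or take 0.5 kcal/mol (how far the span above reaches from its median); the margin is on the shift between the two levels alone, not on how accurate either level is. On this step: -51.2 kcal/mol less 3.8 kcal/mol gives -55.0 kcal/mol, where ωB97M-V/def2-TZVP gives -55.4 kcal/mol, 0.4 kcal/mol away, inside the margin.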